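`CO[C:2]#[CH:6].C1CC1O[BH:5]OC1CC1>>CO[C:2](=[CH2:6])[B:5](OC1CC1)OC1CC1`

`CO[C:2]#[CH:6].N#CCO[BH:5]OCC#N>>CO[C:2](=[CH2:6])[B:5](OCC#N)OCC#N`

Read from left to right, both reactions drawn here are of one class: each is a hydroboration of an alkyne by a free monomeric borane, boron and hydrogen adding to one side over four centres.

Same in both: the alkyne is methoxyacetylene, with the triple bond C2-C6, a methoxy group on C2 and a hydrogen on the terminal carbon C6. Same again on the boron side: the partner is a borane whose B5 holds H5 and two oxygens, each oxygen bearing one copy of an organic group. Two bonds form, C2-B5 and C6-H5, and one breaks, B5-H5, while C2-C6 drops to a double bond. The change from member to member is that organic group. In the cyclopropyl member each oxygen on B5 carries a three-membered carbon ring, bound through one ring carbon. In the cyanomethyl member each oxygen carries a methylene carbon that bears a cyano group. Note for later: the group stands on none of C2, C6, B5 or H5; it stands further off, on the oxygens bound to B5, and it appears twice in each borane. Each product is an alkenylboronic ester: C2 holds the methoxy group and B5, with its two oxygens and their groups, and C6 is a terminal methylene carrying the former H5 and its original hydrogen.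

Each structure is optimised at B3LYP-D3(BJ)/def2-SVP, and the harmonic frequencies are computed on it at the same level; gaps of 1.0 kcal/mol or less are left uncalled; the zero of both barriers is the separated molecules; all barriers here come from one level, B3LYP-D3(BJ)/def2-SVP, in the gas phase; for the free energies every molecule counts as an ideal gas at 1 atm and 298.15 K; the free energy, unlike the electronic energy, counts that two separate molecules give up free motion to reach one saddle point.

In electronic energy the barrier is 26.7 kcal/mol for the cyclopropyl member and 22.0 kcal/mol for the cyanomethyl member: the two lie 4.7 kcal/mol apart, and the cyanomethyl member has the lower barrier.

In free energy the calculation gives 39.7 kcal/mol for the cyclopropyl member and 35.6 kcal/mol for the cyanomethyl member, a gap of 4.1 kcal/mol with the cyanomethyl member as the lower.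

From electronic energy to free energy the cyclopropyl member's barrier moves by +13.0 kcal/mol and the cyanomethyl member's by +13.6 kcal/mol: the gap (the cyanomethyl member's barrier less the cyclopropyl member's) goes from -4.7 kcal/mol to -4.1 kcal/mol and so moves by 0.6 kcal/mol.

Over 37 counted pairs, made of 43 reactions of this class, 12.0 kcal/mol is the median size of a barrier's move and 0.6 kcal/mol that of a gap's; eight of ten gaps move by 1.3 kcal/mol or less; where the gap is called in electronic energy, in 30 pairs, the order holds in free energy in 30, turns in none and is too close to call in none; this pair is one of those counted.

Should a further pair of this class come up, the gap in electronic energy stands for the gap in free energy, give or take 1.3 kcal/mol in eight cases of ten; a single barrier is another matter: its median move, 12.0 kcal/mol, is at least twice the gap's, 0.6 kcal/mol; what is counted is what the change of the kind of energy does to a pair's gap, not the error of the harmonic treatment.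

With 0.6 kcal/mol, the move of this pair's gap lies within the allowance of 1.3 kcal/mol; the cyanomethyl member has the lower barrier in electronic energy and in free energy alike: the order holds.

How often such an estimate holds was counted on some computed cases of the class; for further cases it may hold less often.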